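Which of all these numbers is the barrier of this step?

The bonds change in a ring of six atoms, and the step as drawn is `N#C[C:9]1=[CH:8]C[CH:4]=[CH:5]1.O=[N+]([O-])[C:7]#[C:1]C(F)(F)F>>N#C[C:9]1=[CH:5][C@@H:4]2C[C@H:8]1[C:1](C(F)(F)F)=[C:7]2[N+](=O)[O-]`. The step drawn here, read from left to right, is a Diels-Alder reaction with an alkyne as the dienophile. The ring runs through C8, C9, C5, C4, C7 and C1. C8 and C4 are also joined through a methylene group, the cyano group stands on C9, the nitro group on C7 and the trifluoromethyl group on C1. Two bonds form, C8-C1 and C4-C7. C8-C9 and C5-C4 drop to single bonds, C9-C5 rises to a double bond, and C1-C7 drops to a double bond.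

One saddle point lies between these two sides, yet several numbers can describe the climb to it. Which kind of energy is meant? From which starting point is the count made?

We need a base to work from: unless the sentence names something else, read every energy as electronic energy at ωB97M-V/def2-TZVP on geometries from B3LYP-D3(BJ)/def2-SVP in the gas phase and every barrier as measured from the separated molecules. On that footing, the step has a barrier of 6.5 kcal/mol at ωB97M-V/def2-TZVP//B3LYP-D3(BJ)/def2-SVP in the gas phase, in electronic energy, above the separated molecules.

Now take the kinds of energy in turn. Zero-point energy comes in next, and the step then has a barrier of 7.6 kcal/mol at ωB97M-V/def2-TZVP//B3LYP-D3(BJ)/def2-SVP in the gas phase, in electronic energy with zero-point energy, above the separated molecules.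

The enthalpy of activation is the heat content of the saddle point minus that of the starting molecules, at constant pressure, with vibrational and thermal energy included. In enthalpy, the step has a barrier of 7.3 kcal/mol at ωB97M-V/def2-TZVP//B3LYP-D3(BJ)/def2-SVP in the gas phase, in enthalpy, above the separated molecules.

Free energy is the next kind, and the calculation places a barrier of 21.1 kcal/mol at ωB97M-V/def2-TZVP//B3LYP-D3(BJ)/def2-SVP in the gas phase, in free energy (harmonic, 1 atm), above the separated molecules on the step. The barrier, counted from the separated molecules, rises by 14.6 kcal/mol when free energy (harmonic, 1 atm) takes the place of electronic energy at B3LYP-D3(BJ)/def2-SVP in the gas phase. The treatment of low modes is a further choice, and it brings a barrier of 21.9 kcal/mol at ωB97M-V/def2-TZVP//B3LYP-D3(BJ)/def2-SVP in the gas phase, in free energy (low modes after Grimme, 1 atm), above the separated molecules. The standard state is the final choice, and with it the step has a barrier of 19.2 kcal/mol at ωB97M-V/def2-TZVP//B3LYP-D3(BJ)/def2-SVP in the gas phase, in free energy (harmonic, 1 M), above the separated molecules or a barrier of 20.0 kcal/mol at ωB97M-V/def2-TZVP//B3LYP-D3(BJ)/def2-SVP in the gas phase, in free energy (low modes after Grimme, 1 M), above the separated molecules.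

Now turn to the starting point. The two partners also form a complex, and the count can begin there. From that complex, the step has a barrier of 12.4 kcal/mol at ωB97M-V/def2-TZVP//B3LYP-D3(BJ)/def2-SVP in the gas phase, in electronic energy, above the complex of the two partners. In enthalpy, the step has a barrier of 11.9 kcal/mol at ωB97M-V/def2-TZVP//B3LYP-D3(BJ)/def2-SVP in the gas phase, in enthalpy, above the complex of the two partners. In free energy, the step has a barrier of 14.7 kcal/mol at ωB97M-V/def2-TZVP//B3LYP-D3(BJ)/def2-SVP in the gas phase, in free energy (harmonic, 1 atm), above the complex of the two partners.

The geometry calculation allows the same comparison of the two starting points. Counted from the complex of the two partners the barrier in electronic energy at B3LYP-D3(BJ)/def2-SVP in the gas phase is 8.6 kcal/mol higher than counted from the separated molecules. One caution: in a basis of this size each partner borrows the other's basis functions once the two are close, which lowers the complex and the transition state by a few kcal/mol against the separated molecules (basis-set superposition).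

That leaves the question of where the step leads. The path has a reaction energy of -51.0 kcal/mol at ωB97M-V/def2-TZVP//B3LYP-D3(BJ)/def2-SVP in the gas phase, in electronic energy, between the minima at the two ends of the path. The geometry calculation has a reaction energy of -48.1 kcal/mol at B3LYP-D3(BJ)/def2-SVP in the gas phase, in electronic energy, between the minima at the two ends of the path.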